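Let us put the step on the board, `CC[S@:2]([CH2:8][CH3:1])=[N:4]S(=O)(=O)C(F)(F)F>>[CH2:1]=[CH2:8].CC[S:2][NH:4]S(=O)(=O)C(F)(F)F`, and name the bonds. H1-N4 forms, H1-C1 breaks and C8-S2 breaks. C1-C8 rises to a double bond, and S2-N4 drops to a single bond.

Now look at where these atoms sit on the left side. S2 carries two ethyl groups and is double-bonded to N4, and N4 carries the sulfonyl group with the trifluoromethyl group on it. C8 is the carbon of one ethyl group that is joined to S2, C1 is the methyl end of that same group, and H1 is one of the hydrogens on C1. So this two-carbon unit leaves S2 as the alkene, and H1 ends up on N4. The other ethyl group stays on S2, and the sulfonyl group stays on N4.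

The step drawn here, read from left to right, is a syn elimination of a sulfilimine over five centres, the nitrogen taking the beta hydrogen, giving an alkene and a sulfenamide.

We locate the saddle point and the minima on both sides at B3LYP-D3(BJ)/def2-SVP, and those geometries stay put from here on. Every other level is a single point on them. That leaves three questions for the board. What does each of the other levels do to the barrier of this one saddle point? How high does the barrier stand at each level? And what is the reaction energy at each?

Throughout, energies are given in electronic energy at B3LYP-D3(BJ)/def2-SVP in the gas phase and a barrier is counted from the reactant at its lowest located minimum, unless something else is named.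

We begin with the shifts, one level at a time, taking one basis set and then one functional after the other. With the basis set swapped and the density functional kept, set against B3LYP-D3(BJ)/def2-SVP, B3LYP-D3(BJ)/6-31G(d)//B3LYP-D3(BJ)/def2-SVP raises the barrier, counted from the reactant at its lowest located minimum, by 3.5 kcal/mol; both barriers are in electronic energy in the gas phase. With the basis set of the geometry kept and another functional in its place, set against B3LYP-D3(BJ)/def2-SVP, ωB97X-D/def2-SVP//B3LYP-D3(BJ)/def2-SVP raises the barrier, counted from the reactant at its lowest located minimum, by 5.0 kcal/mol; both barriers are in electronic energy in the gas phase. With both swapped, set against B3LYP-D3(BJ)/def2-SVP, ωB97X-D/6-311+G(d,p)//B3LYP-D3(BJ)/def2-SVP raises the barrier, counted from the reactant at its lowest located minimum, by 6.5 kcal/mol; both barriers are in electronic energy in the gas phase.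

Now the barriers themselves, in the same order, starting from the level of the geometry. At the head of our row the calculation has a 24.6 kcal/mol barrier above the reactant at its lowest located minimum, in electronic energy at B3LYP-D3(BJ)/def2-SVP in the gas phase. With the basis set swapped, we write down a 28.1 kcal/mol barrier above the reactant at its lowest located minimum, in electronic energy at B3LYP-D3(BJ)/6-31G(d)//B3LYP-D3(BJ)/def2-SVP in the gas phase. The other functional on the basis set of the geometry comes out with a 29.6 kcal/mol barrier above the reactant at its lowest located minimum, in electronic energy at ωB97X-D/def2-SVP//B3LYP-D3(BJ)/def2-SVP in the gas phase. With both swapped, the row closes on a 31.1 kcal/mol barrier above the reactant at its lowest located minimum, in electronic energy at ωB97X-D/6-311+G(d,p)//B3LYP-D3(BJ)/def2-SVP in the gas phase.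

The two ends of the step come next: the reactant on one side, the alkene and the sulfenamide on the other. We keep the same order of levels. The level of the geometry has a reaction energy of 5.4 kcal/mol between the separate, relaxed molecules of the two sides, in electronic energy at B3LYP-D3(BJ)/def2-SVP in the gas phase. The swapped basis set brings a reaction energy of 9.7 kcal/mol between the separate, relaxed molecules of the two sides, in electronic energy at B3LYP-D3(BJ)/6-31G(d)//B3LYP-D3(BJ)/def2-SVP in the gas phase. Beside these we write a reaction energy of 5.2 kcal/mol between the separate, relaxed molecules of the two sides, in electronic energy at ωB97X-D/def2-SVP//B3LYP-D3(BJ)/def2-SVP in the gas phase. The end of the row is a reaction energy of 5.1 kcal/mol between the separate, relaxed molecules of the two sides, in electronic energy at ωB97X-D/6-311+G(d,p)//B3LYP-D3(BJ)/def2-SVP in the gas phase.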